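`C[C:6]([CH:9]=[CH2:8])=[CH2:5].O=C1C=CC(=O)[CH:4]=[C:2]1Br`

What changes in the addition of a diene to its dienophile when the methyl group on C6 of the diene is exchanged for a fluoro group?

Both reactions use the same dienophile, `O=C1C=CC(=O)[CH:4]=[C:2]1Br`: a six-membered ring with two carbonyl groups, in which the bond C4-C2 is drawn double, with bromine on C2 and hydrogen on C4. Both dienes have the same four-carbon chain, C5, C6, C9 and C8, and the same two bonds form in both reactions: C8-C4 and C5-C2. The methyl member, as drawn, is `C[C:6]([CH:9]=[CH2:8])=[CH2:5].O=C1C=CC(=O)[CH:4]=[C:2]1Br>>C[C:6]1=[CH:9][CH2:8][C@H:4]2C(=O)C=CC(=O)[C@@:2]2(Br)[CH2:5]1`. In the same step, C4-C2, C6-C5 and C8-C9 each drop to a single bond, and C9-C6 rises to a double bond.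

The one difference is the group on C6: the methyl member starts from `C[C:6]([CH:9]=[CH2:8])=[CH2:5]`, the fluoro member from `F[C:6]([CH:9]=[CH2:8])=[CH2:5]`. C6 is an inner carbon of the diene and forms neither new bond. It is joined directly to C5, an end of the diene and one partner in C5-C2. Two questions are open. How high is the barrier in each member? And what does each transition state look like?

Unless something else is named, an energy here is an electronic energy at ωB97M-V/def2-TZVP on geometries from B3LYP-D3(BJ)/def2-SVP in the gas phase, and a barrier is counted from the separated molecules. In the calculation, from the methyl member to the fluoro member the barrier in electronic energy above the separated molecules at ωB97M-V/def2-TZVP//B3LYP-D3(BJ)/def2-SVP in the gas phase goes up by 1.9 kcal/mol, from 13.5 kcal/mol to 15.4 kcal/mol. The level that supplied the geometries gives a second reading of the pair: the barrier in electronic energy above the separated molecules at B3LYP-D3(BJ)/def2-SVP in the gas phase for the methyl member, 7.0 kcal/mol, is lower than that for the fluoro member, 9.2 kcal/mol.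

The step ends in `CC1=CC[C@H]2C(=O)C=CC(=O)[C@@]2(Br)C1` for the methyl member and in `O=C1C=CC(=O)[C@@]2(Br)CC(F)=CC[C@@H]12` for the fluoro member. As computed, the reaction energy in electronic energy between the separate, relaxed molecules of the two sides at ωB97M-V/def2-TZVP//B3LYP-D3(BJ)/def2-SVP in the gas phase for the fluoro member, -45.9 kcal/mol, is higher than that for the methyl member, -47.7 kcal/mol.

Now the transition states, where the reacting atoms of each member form a ring of six atoms, and the shape is endo. By bond order is meant the Wiberg bond order in the IAO basis, by charge the IAO charge, at B3LYP-D3(BJ)/def2-SVP. The transition state is early in both members. The next bond to ask about is C5-C2, beside the group, and then C8-C4, at the other end of the diene. How far has each come, and what charge sits on the reacting carbons? Set side by side, the two members are about the same in the share of its change in bond order that C8-C4 has made, the share of its change in bond order that C5-C2 has made, the charge on C8, the charge on C4 and the charge on C2, all at the transition state.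

The atom next to the group, C5, is still to be read. The charge on C5 at the transition state of the fluoro member, -0.29 e, is more negative than that at the transition state of the methyl member, -0.24 e.

Does the charge on C5 go along with the barrier here?

In this pair the lower barrier in electronic energy above the separated molecules at ωB97M-V/def2-TZVP//B3LYP-D3(BJ)/def2-SVP in the gas phase goes with the less negative charge on C5 at the transition state.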